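Start with what you can read off the drawing. In `COc1cccc[n:1]1` the ring nitrogen N1 sits in a six-membered ring, and the ring carbon next to it carries a methoxy group. In `COC(=O)[CH2:8][Br:4]` the methylene carbon C8 holds Br4 on one side and the ester group on the other. Here is the step as drawn: `COc1cccc[n:1]1.COC(=O)[CH2:8][Br:4]>>COC(=O)[CH2:8][n+:1]1ccccc1OC.[Br-:4]`. The step drawn here, read from left to right, is a Menshutkin-type alkylation of an azine at nitrogen by an alkyl halide. Two bonds change in the same step: N1-C8 forms and C8-Br4 breaks. On the right you see a formal positive charge on N1, and Br4 stands alone with a negative charge.

What would you make of this from the structures alone? The forecaster reasoned that the ester group next to C8 would make that carbon unusually ready for attack from the side opposite Br4. The forecaster judged that N1 would be a moderate nucleophile, with the methoxy group beside it and its lone pair mistakenly taken to be partly tied into the ring; in a pyridine the nitrogen lone pair lies in the ring plane, outside the π system. The forecaster argued that a polar medium should favour the charged side of the path over the neutral complex, and it reasoned its way to a figure for the barrier. The forecaster reasoned that charge would be created along the path, so the transition state should resemble the product side and come late. It reasoned that C8-Br4 would be the bond stretched most at the saddle, so that bond should change before N1-C8. The forecaster assumed that no intermediate could form at a saturated carbon, so the path should run in one stage.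

Now you need the calculation, and first its terms. Barriers are counted from the complex of the two partners; the geometries were optimised in that medium too; unless something else is named they are given in electronic energy, in a conductor-like polarizable continuum model of acetonitrile, at B3LYP-D3(BJ)/ma-def2-SVP (with p functions on hydrogen). One word on the bonds as well: by bond order is meant the Wiberg bond order in the IAO basis.

Where does the transition state lie? The transition state comes at 42% of the stretch of the path in which the bonds change. Turn to N1, C8 and Br4: 42% into the stretch of the path in which the bonds change, the electronic energy at B3LYP-D3(BJ)/ma-def2-SVP (with p functions on hydrogen) in a conductor-like polarizable continuum model of acetonitrile stands at 12.0 kcal/mol above the complex of the two partners; N1-C8 is 2.13 Å long (bond order 0.33), C8-Br4 is 2.43 Å long (0.49).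

How high is the climb? It comes out as a barrier in electronic energy above the complex of the two partners at B3LYP-D3(BJ)/ma-def2-SVP (with p functions on hydrogen) in a conductor-like polarizable continuum model of acetonitrile that comes to 12.0 kcal/mol. Beside it stands a barrier in electronic energy above the complex of the two partners at ωB97M-V/def2-TZVP//B3LYP-D3(BJ)/ma-def2-SVP (with p functions on hydrogen) in a conductor-like polarizable continuum model of acetonitrile that comes to 18.0 kcal/mol. On the height of the climb, the blind forecast of 20.0 kcal/mol for the barrier in electronic energy above the complex of the two partners at B3LYP-D3(BJ)/ma-def2-SVP (with p functions on hydrogen) in a conductor-like polarizable continuum model of acetonitrile was 8.0 kcal/mol too high. The blind forecast that the transition state would be late does not hold: judged by how far the bond changes have come, the transition state is central. Turning to the sequence, the forecast that C8-Br4 would change before N1-C8 along the path has the numbers leaning in its favour: they put C8-Br4 ahead at the transition state, though not by enough on every measure for a firm call. For the shape of the path, the forecast that the path would run in one stage holds: along the path the bonds change in one stage.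

Now go on to the next point for N1-C8 and C8-Br4: 99% into the stretch of the path in which the bonds change, the electronic energy at B3LYP-D3(BJ)/ma-def2-SVP (with p functions on hydrogen) in a conductor-like polarizable continuum model of acetonitrile stands at 12.0 kcal/mol below the complex of the two partners; N1-C8 is 1.54 Å long (bond order 0.89), C8-Br4 is 2.96 Å long (0.04). At 99% of that stretch the path is not yet at its end: the energy there lies 9.3 kcal/mol above the minimum at the product end of the path. The calculation gives a reaction energy of -21.3 kcal/mol in electronic energy between the minima at the two ends of the path at B3LYP-D3(BJ)/ma-def2-SVP (with p functions on hydrogen) in a conductor-like polarizable continuum model of acetonitrile.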